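In `C[C:1](=[O:9])[C:4](c1ccncc1)=[C:5]=[O:6].[CH2:10]=[O:2]>>C[C:1]1=[C:4](c2ccncc2)[C:5](=[O:6])[O:2][CH2:10][O:9]1` the bonds to be made are O9-C10 and C5-O2, and no bond is broken outright. As drawn, from left to right, this step is a [4+2] cycloaddition of an alpha-oxoketene with a carbonyl compound to a 1,3-dioxin-4-one. The ketene `C[C:1](=[O:9])[C:4](=[C:5]=[O:6])c1ccncc1` holds the chain O9, C1, C4, C5, with O6 attached to C5. C1 carries a methyl group and O9, so C1 and O9 belong to an acetyl group on C4. The other substituent on C4 is a pyridine ring, joined through the ring carbon opposite its nitrogen. C5 has no neighbour besides C4 and O6. Formaldehyde, `[CH2:10]=[O:2]`, brings C10 and O2, and C10 bears two hydrogens and no other group. The two ends of the four-atom chain are the atoms that take up the new links: O9 bonds to C10, and C5 bonds to O2. Every atom keeps the neighbours it starts with, and the remaining changes as drawn are changes of bond order. C10-O2 drops to a single bond. O9-C1 drops to a single bond. C4-C5 drops to a single bond. C1-C4 rises to a double bond. The product `C[C:1]1=[C:4](c2ccncc2)[C:5](=[O:6])[O:2][CH2:10][O:9]1` holds a six-membered ring. Going round it from C1, the atoms are C4, C5, O2, C10 and O9, and O9 closes back onto C1. The ring's carbon-carbon double bond carries the methyl group at C1 and the pyridine ring at C4. C5 carries O6 as a carbonyl oxygen and is bonded to O2 within the ring. C10 is now a methylene group bonded to both O2 and O9. The equation shows the two ends of the step and nothing of the path between them; the position of the saddle point on that path comes from the calculation. How far a bond has come means the share that it has made of its change in Wiberg bond order between the path's two ends; energies are electronic, at B3LYP-D3(BJ)/def2-SVP, in the gas phase, counted from the complex of the two partners. The step has a barrier of 7.1 kcal/mol and a reaction energy of -32.2 kcal/mol. At the saddle point O9-C10 measures 2.16 Å (bond order 0.18) and C5-O2 measures 2.15 Å (bond order 0.18). The 179 steps of its class, computed alike, have a median of 23% for how far the two forming bonds have come at the saddle point, and eight of ten lie between 17% and 31%; here it is 17% on the mean: this step lies at the lower edge of that span, within a point of its end. Cut in two at their median reaction energy, -23.6 kcal/mol, these steps part so: the more downhill half has its saddle points at a median of 21%, the other half at 26%: in this class the bonds have come less far at the saddle points of the more downhill steps; this step is of the more downhill half. Three classes computed alike, in the order of their median reaction energies, each with that median and with the median of how far the bonds have come at its saddle points: 3,936 steps of the kind a Diels-Alder reaction: -35.1 kcal/mol, 35%; this step's own class, 179 steps: -23.6 kcal/mol, 23%; 189 steps of the kind a loss of dihydrogen from a five-membered ring (a 1,4-elimination across the ring): +10.5 kcal/mol, 47%. Eight of ten or more of the steps of this step's class keep within 8 points of its median; allow for as much on a next step of the class; less far the more downhill that next step is.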